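Across `COc1ccccc1[C@@H:6]([CH3:4])[O:3][CH:8]=[O:2]>>COc1ccccc1[CH:6]=[CH2:4].[O:3]=[CH:8][OH:2]`, the bond H4-O2 forms, and the bonds H4-C4 and C6-O3 break. As drawn, from left to right, this step is an ester pyrolysis (syn elimination of an acid from a carboxylic or carbonic ester). The reactant `COc1ccccc1[C@@H:6]([CH3:4])[O:3][CH:8]=[O:2]` is a formate ester: O3 is the ester oxygen between C6 and the formyl carbon C8, and O2 is the carbonyl oxygen on C8, which also carries a hydrogen of its own. C6 bears one hydrogen, the methyl carbon C4, O3 and an aromatic ring with a methoxy group ortho to C6, and it is a stereocentre as drawn. H4 is one of the three hydrogens on C4. One molecule gives two. The first product, `[CH2:4]=[CH:6]c1ccccc1OC`, is ortho-methoxystyrene: C4-C6 rises to a double bond, C4 is a methylene end, and C6 is a stereocentre no longer. The second product, `[O:3]=[CH:8][OH:2]`, is formic acid: O3-C8 rises to a double bond, C8-O2 drops to a single bond, and O2 is the hydroxyl oxygen that carries the former H4. At the transition state, H4, C4, C6, O3, C8 and O2 form a ring of six atoms. The energies are electronic, in the gas phase; each reaction energy is taken between the separate, relaxed molecules of the two sides; both levels are run on one set of geometries, from B3LYP-D3(BJ)/def2-SVP. This step's reaction energy is 15.9 kcal/mol at B3LYP/def2-SVP and 20.6 kcal/mol at B3LYP-D3(BJ)/def2-SVP: the reaction energy shifts by +4.7 kcal/mol. For this class (220 counted steps), the shift has its median at +4.8 kcal/mol; +3.9 kcal/mol to +6.5 kcal/mol holds eight of ten; among those counted, this step lies inside that span. For a further step in this class, the reaction energy at B3LYP-D3(BJ)/def2-SVP is estimated as the one at B3LYP/def2-SVP plus 4.8 kcal/mol, usually to within 1.7 kcal/mol, as far as that span reaches from the median; the margin tells how well the one level can stand in for the other in this class, not how accurate either is. For this step the rule yields 15.9 kcal/mol plus 4.8 kcal/mol, that is 20.7 kcal/mol, against 20.6 kcal/mol at B3LYP-D3(BJ)/def2-SVP, a gap of 0.1 kcal/mol, inside the margin.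

How often such an estimate holds was counted on some computed cases of the class; for further cases it may hold less often.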